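How high is the barrier when this ruthenium hydride meets this ketone? Here is the step: `CO[C@H](Cc1ccccc1)C[C:3](c1ccccc1)=[O:4].[RuH:1]<-1<-2<-3<-4<-5<-6([N](S(C)(=O)=O)CC[NH2:5]6)<-[cH]6[c]1(C(C)C)[cH]2[cH]3[c]5([cH]46)C>>CO[C@H](Cc1ccccc1)C[C@@H:3](c1ccccc1)[OH:4].[Ru:1]<-1<-2<-3<-4<-56([NH:5]CC[N]6S(=O)(=O)C)<-[cH]6[c]5([cH]1[cH]2[c]4([cH]63)C)C(C)C`. The change drawn is a transfer of two hydrogens, one from ruthenium and one from nitrogen, to a carbonyl group. In the starting complex Ru1 holds cymene and a mesylated ethylenediamine. Energies and coordinates stem from OrbMol v2 (a neural network potential). Look first at the metal end. H1 sits on Ru1 as a hydride, and N5 is bonded to Ru1 and carries H5 plus a second hydrogen that stays put. The other nitrogen of the chelate bears the sulfonyl group. On the organic partner, C3 carries O4, a phenyl ring and a chain holding a methoxy group and a benzyl group on its stereocentre. As the drawing has it, C3-H1 and O4-H5 form while Ru1-H1 and N5-H5 break. In the end drawing C3 is a new stereocentre, O4 is a hydroxyl oxygen, and N5 is an amide nitrogen on ruthenium.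

The drawing leaves some things open. How do the aromatic rings sit against each other? How far has each hydrogen travelled at the top of the barrier? Does the hydride go ahead and wait, or does the proton go with it? What does the step cost overall?

At the start and at the end the two molecules form one complex. Bond lengths at the start and the end are left out, as too few were checked. In the arrangement computed, the aromatic ring on C3 points away from the ring ligand of Ru1. Now the top of the barrier. C3-H1 is 1.24 Å in the transition state, and at the saddle point Ru1-H1 comes to 1.90 Å. At the saddle point O4-H5 stands at 1.36 Å, and at the saddle point N5-H5 reads 1.16 Å. At the saddle point O4-C3 stands at 1.32 Å, and at the saddle point Ru1-N5 measures 2.09 Å. The angle Ru1-H1-C3 is 148° at the transition state, and the angle N5-H5-O4 is 164° at the saddle. The hydride still bridges metal and carbon at the transition state, nearer to carbon, while the proton is on the move. A stop on the way, at an ion pair in which only the hydride has moved, is not ruled out by this method, and it would mean a second saddle point.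

Now for the energies. OrbMol v2 was fitted to ωB97M-V/def2-TZVPD, and a small network taught at this level on similar steps corrected its electronic energies. Electronic energies include no zero-point energy, and a hydrogen moves in this step. Barriers count from the first minimum, as gas-phase electronic energy. The step has to climb a 23.5 kcal/mol barrier. The barrier counts from one conformer and arrangement of the partners, and a lower one is not ruled out. The step ends 4.5 kcal/mol above its start, and it has a barrier that comes to 19.0 kcal/mol for the way back.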